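In `C[CH2:5][C@@H:3](C(F)(F)F)[O:2][C:4](C)=[O:8]`, the carbon C3 bears the trifluoromethyl group, one hydrogen and the ester oxygen O2, and it is a stereocentre as drawn. Next to it stands C5, a methylene carbon that bears a methyl group and two hydrogens, one of them named H5. O2 is joined to C4, the carbonyl carbon of the acetate part, and C4 bears a methyl group and the carbonyl oxygen O8. The step as drawn is `C[CH2:5][C@@H:3](C(F)(F)F)[O:2][C:4](C)=[O:8]>>C/[CH:5]=[CH:3]\C(F)(F)F.C[C:4](=[O:2])[OH:8]`. As drawn, from left to right, this step is an ester pyrolysis (syn elimination of an acid from a carboxylic or carbonic ester).

The reactant is the acetate ester of a secondary alcohol with a trifluoromethyl group on its carbinol carbon. One molecule enters the step and two leave it: the alkene `C/[CH:5]=[CH:3]\C(F)(F)F` and acetic acid `C[C:4](=[O:2])[OH:8]`. The carbonyl oxygen O8 is the atom that takes up the hydrogen: H5-O8 forms and H5-C5 breaks, which passes H5 from carbon to oxygen. On the chain side of the ester, C3-O2 breaks, and that parts the whole acetate unit from the carbon chain. So two bonds break and one forms, and three further bonds change order. C5-C3 rises to a double bond: C3 now bears the trifluoromethyl group and one hydrogen, C5 bears the methyl group and one hydrogen, the two groups are drawn cis, and the stereocentre at C3 is gone. In the acid, O2-C4 rises to a double bond and C4-O8 drops to a single bond: O2 is now the carbonyl oxygen, and O8 is the hydroxyl oxygen bearing the former H5. At the saddle point the reacting atoms form a ring of six atoms: H5, O8, C4, O2, C3 and C5.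

Counted from the reactant at its lowest located minimum: electronic energies, gas phase, geometries from B3LYP-D3(BJ)/def2-SVP throughout. The barrier of this step: 51.8 kcal/mol at B3LYP-D3(BJ)/def2-SVP; 57.0 kcal/mol at ωB97M-V/def2-TZVP; the move, +5.2 kcal/mol. That move has a median of +4.6 kcal/mol in its class (151 steps computed alike) and runs from +3.5 kcal/mol to +6.4 kcal/mol in eight of ten: this step lies inside that span. What to allow for on a next step of this class computed alike: 1.8 kcal/mol around the barrier at B3LYP-D3(BJ)/def2-SVP with the class's median added, as in eight of ten or more of these steps. On this step itself 51.8 kcal/mol with the median added gives 56.4 kcal/mol, 0.6 kcal/mol from the 57.0 kcal/mol at ωB97M-V/def2-TZVP: within that allowance; with nothing added the two barriers lie 5.2 kcal/mol apart; this step is itself among the 151 steps counted.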